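`[H]/N=[CH:7]/[N:2]=[C:9](/C=O)[CH3:6]`

I list the bonds before anything else. H7-H6 forms. C6-H6 breaks. C7-H7 breaks. That is the whole exchange of atoms: two hydrogens leave and pair up.

I look at the starting structure, `[H]/N=[CH:7]/[N:2]=[C:9](/C=O)[CH3:6]`. H7 is attached to C7, the carbon between the two nitrogens. H6 is one hydrogen of the methyl group, whose carbon is C6. C6 is attached to C9. C9 also carries the aldehyde group and is joined to N2 by a double bond. N2 is joined to C7 by a single bond.

I follow the chain from one hydrogen to the other. H7, C7, N2, C9, C6, H6. Six atoms. At the saddle point these reacting atoms form a ring of six.

Now the skeleton that stays. C6-C9 rises to a double bond. C9-N2 drops to a single bond. C7-N2 rises to a double bond. I check this against the products, `N=[C:7]=[N:2][C:9](C=O)=[CH2:6]` and `[H][H]`. C7 now holds two double bonds, one to each nitrogen. C6 has become a methylene end. The aldehyde group is untouched. The bookkeeping closes.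

Next I need an energy, and a convention for it. In what comes now, barriers are counted from the minimum at the reactant end of the path; unless something else is named they are given in electronic energy, in the gas phase, at B3LYP-D3(BJ)/def2-SVP. The saddle point and the minima on both sides were optimised there, and every other level is a single point on those geometries.

How high is the climb at the geometry's own level? The calculation gives a barrier of 55.5 kcal/mol in electronic energy above the minimum at the reactant end of the path at B3LYP-D3(BJ)/def2-SVP in the gas phase. Where does the path end? It gives a reaction energy of 28.5 kcal/mol in electronic energy between the minima at the two ends of the path at B3LYP-D3(BJ)/def2-SVP in the gas phase.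

What does the dispersion term contribute? I take it away and keep functional and basis set. The calculation then gives a barrier of 57.0 kcal/mol in electronic energy above the minimum at the reactant end of the path at B3LYP/def2-SVP//B3LYP-D3(BJ)/def2-SVP in the gas phase. Put as a shift, at B3LYP-D3(BJ)/def2-SVP, in electronic energy, the D3(BJ) dispersion term lowers the barrier, counted from the minimum at the reactant end of the path, by 1.5 kcal/mol. For the ends of the path I find a reaction energy of 27.9 kcal/mol in electronic energy between the minima at the two ends of the path at B3LYP/def2-SVP//B3LYP-D3(BJ)/def2-SVP in the gas phase.

Now I change functional and basis set. How much does the number move? The calculation gives a barrier of 62.7 kcal/mol in electronic energy above the minimum at the reactant end of the path at M06-2X/def2-TZVP//B3LYP-D3(BJ)/def2-SVP in the gas phase. Against the starting level, going from B3LYP-D3(BJ)/def2-SVP to M06-2X/def2-TZVP//B3LYP-D3(BJ)/def2-SVP, in electronic energy in the gas phase, raises the barrier, counted from the minimum at the reactant end of the path, by 7.2 kcal/mol. The step itself comes out with a reaction energy of 29.2 kcal/mol in electronic energy between the minima at the two ends of the path at M06-2X/def2-TZVP//B3LYP-D3(BJ)/def2-SVP in the gas phase.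

One functional remains, with that same basis set. Here the calculation gives a barrier of 63.5 kcal/mol in electronic energy above the minimum at the reactant end of the path at ωB97M-V/def2-TZVP//B3LYP-D3(BJ)/def2-SVP in the gas phase. The ends of the path are separated by a reaction energy of 31.6 kcal/mol in electronic energy between the minima at the two ends of the path at ωB97M-V/def2-TZVP//B3LYP-D3(BJ)/def2-SVP in the gas phase. As for the barrier's shift, going from B3LYP-D3(BJ)/def2-SVP to ωB97M-V/def2-TZVP//B3LYP-D3(BJ)/def2-SVP, in electronic energy in the gas phase, raises the barrier, counted from the minimum at the reactant end of the path, by 8.1 kcal/mol.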